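`CCOC(=O)[C:5]1=[C:2](C)[O:9][C:4](=[O:7])[C:1]1=[O:3]`

An ethyl ester group on C5 and a methyl group on C2 stand at the two ends of the ring double bond in the reactant of `CCOC(=O)[C:5]1=[C:2](C)[O:9][C:4](=[O:7])[C:1]1=[O:3]>>CCOC(=O)[C:5]([C:2](C)=[O:9])=[C:1]=[O:3].[C-:4]#[O+:7]`. As drawn, from left to right, this step is a loss of carbon monoxide from a furan-2,3-dione to an alpha-oxoketene. The reactant `CCOC(=O)[C:5]1=[C:2](C)[O:9][C:4](=[O:7])[C:1]1=[O:3]` has a five-membered ring of one oxygen and four carbons, in the sequence C2, O9, C4, C1, C5, with C5 joined back to C2 by the double bond. C4 carries the carbonyl oxygen O7 and has O9 and C1 as its ring neighbours; C1 carries the carbonyl oxygen O3 and lies between C4 and C5. The two products are the open-chain ketene `CCOC(=O)[C:5](=[C:1]=[O:3])[C:2](C)=[O:9]` and carbon monoxide `[C-:4]#[O+:7]`. In the ketene, C5 carries the ester group and an acetyl group made up of C2, its methyl group and O9, and it is double-bonded to C1, which is double-bonded to O3. Carbon monoxide consists of C4 and O7, drawn with a negative charge on C4 and a positive charge on O7. Two bonds break, O9-C4 and C4-C1, and no bond joins two atoms that were unbonded in the reactant. O9-C2 rises to a double bond, C1-C5 rises to a double bond, C5-C2 drops to a single bond, and C4-O7 rises to a triple bond. Both levels are run on one set of geometries, from B3LYP-D3(BJ)/def2-SVP; each reaction energy is taken between the separate, relaxed molecules of the two sides; electronic energies in the gas phase are used throughout. At B3LYP/def2-SVP this step's reaction energy is 16.5 kcal/mol; at B3LYP-D3(BJ)/def2-SVP it is 19.4 kcal/mol; that is a shift of +2.9 kcal/mol. For this class (350 counted steps), the median shift is +3.0 kcal/mol, with eight of ten between +2.6 kcal/mol and +3.2 kcal/mol; among those counted, this step lies inside that span. Given a further step of the class, its reaction energy at B3LYP/def2-SVP plus 3.0 kcal/mol stands for the one at B3LYP-D3(BJ)/def2-SVP, with a margin of 0.4 kcal/mol (how far that span reaches from its median); the margin is on the shift between the two levels alone, not on how accurate either level is. For this step the rule yields 16.5 kcal/mol plus 3.0 kcal/mol, that is 19.5 kcal/mol; the calculation at B3LYP-D3(BJ)/def2-SVP has 19.4 kcal/mol; the difference, 0.1 kcal/mol, is inside the margin. B3LYP-D3(BJ)/def2-SVP puts this step's reaction energy too high: on the same geometries ωB97M-V/def2-TZVP gives +11.9 kcal/mol.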